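How high is the barrier of this step, given that one saddle point can be quoted as several numbers?

Start with the drawing. In `CCOC(=O)[C:4]#[N+:7][O-:2]`, C4 carries the ester group and is triple-bonded to N7, which bears O2. In `[CH2:9]=[C:8](C)C`, C8 carries two methyl groups and is double-bonded to the bare methylene end C9. Two bonds form, C4-C9 and O2-C8, and C9-C8 drops to a single bond. The product holds a ring of five atoms.

The step drawn here, read from left to right, is a 1,3-dipolar cycloaddition of a nitrile oxide to an alkene.

From these groups the forecaster reasoned that the ester and the two methyl groups gave the partners complementary polarity. It expected a barrier somewhat below that of an unactivated dipole and a plain alkene. The two methyl groups on C8 should keep the barrier from dropping very far. For the whole step, the forecaster reasoned that trading two pi bonds for two single bonds in a new ring would make the reaction strongly exothermic. It expected conjugation between the ester and the new carbon-nitrogen double bond to add a little stabilization, and it expected the loss of a well-substituted alkene to pull slightly the other way.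

Now to the convention: barriers are counted from the separated molecules; unless something else is named they are given in electronic energy, in the gas phase, at ωB97M-V/def2-TZVP//B3LYP-D3(BJ)/def2-SVP. On that footing the calculation arrives at a barrier of 10.8 kcal/mol in electronic energy above the separated molecules at ωB97M-V/def2-TZVP//B3LYP-D3(BJ)/def2-SVP in the gas phase. The blind forecast of 10.0 kcal/mol for the barrier in electronic energy above the separated molecules at ωB97M-V/def2-TZVP//B3LYP-D3(BJ)/def2-SVP in the gas phase lies 0.8 kcal/mol under the calculated value and counts as a hit.

Next in line is zero-point energy, with a barrier of 11.3 kcal/mol in electronic energy with zero-point energy above the separated molecules at ωB97M-V/def2-TZVP//B3LYP-D3(BJ)/def2-SVP in the gas phase. Enthalpy comes to a barrier of 11.1 kcal/mol in enthalpy above the separated molecules at ωB97M-V/def2-TZVP//B3LYP-D3(BJ)/def2-SVP in the gas phase. Free energy in its harmonic form brings a barrier of 23.1 kcal/mol in free energy (harmonic, 1 atm) above the separated molecules at ωB97M-V/def2-TZVP//B3LYP-D3(BJ)/def2-SVP in the gas phase.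

Grimme's treatment of low modes places each vibration's entropy between that of a harmonic oscillator and that of a free rotor, closer to the rotor the softer the vibration, and it leaves zero-point energy and enthalpy harmonic. With that treatment one arrives at a barrier of 23.8 kcal/mol in free energy (low modes after Grimme, 1 atm) above the separated molecules at ωB97M-V/def2-TZVP//B3LYP-D3(BJ)/def2-SVP in the gas phase. Last comes the standard state, with a barrier of 21.9 kcal/mol in free energy (low modes after Grimme, 1 M) above the separated molecules at ωB97M-V/def2-TZVP//B3LYP-D3(BJ)/def2-SVP in the gas phase.

So far every count began at the separated molecules. The two partners also form a complex, the minimum at the reactant end of the path, and from it the climb comes to a barrier of 15.6 kcal/mol in electronic energy above the complex of the two partners at ωB97M-V/def2-TZVP//B3LYP-D3(BJ)/def2-SVP in the gas phase. From that same minimum the free energy gives a barrier of 16.6 kcal/mol in free energy (low modes after Grimme, 1 M) above the complex of the two partners at ωB97M-V/def2-TZVP//B3LYP-D3(BJ)/def2-SVP in the gas phase.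

One number remains, the energy of the whole step, where the calculation finds a reaction energy of -56.3 kcal/mol in electronic energy between the separate, relaxed molecules of the two sides at ωB97M-V/def2-TZVP//B3LYP-D3(BJ)/def2-SVP in the gas phase. The blind forecast of -47.0 kcal/mol for the reaction energy in electronic energy between the separate, relaxed molecules of the two sides at ωB97M-V/def2-TZVP//B3LYP-D3(BJ)/def2-SVP in the gas phase lies 9.3 kcal/mol over the calculated value.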